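`CC(C)(C)/[CH:3]=[C:7](\C)[CH+][CH:8]=[CH2:4]`

The bonds at stake are C4-C3, C4-C8 and C7-C3, and all three can be read off the reaction as drawn: `CC(C)(C)/[CH:3]=[C:7](\C)[CH+][CH:8]=[CH2:4]>>CC(C)(C)[C@H:3]1[CH2:4][CH+:8]C=[C:7]1C`. The step drawn here, read from left to right, is a 4 pi electrocyclic ring closure of a pentadienyl cation.

The reactant is an open chain of five carbons carrying a positive charge: C3, C7, an unlabelled carbon with one hydrogen, C8 and C4, in that order. The unlabelled carbon in the middle of the chain bears the formal charge as drawn, and it has a double bond on either side of it, between C7 and C3 on one side and between C8 and C4 on the other. C4 is the methylene end of the chain, with two hydrogens and nothing beyond C8. C8 carries one hydrogen. At the other end, C3 carries one hydrogen and a tert-butyl group, and C7 carries a methyl group. The double bond between C3 and C7 is drawn with its geometry given: the tert-butyl group on C3 and the methyl group on C7 stand on the same side of it, and the cationic carbon stands across from the tert-butyl group.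

One bond has to be made, between the two ends of the chain: C4-C3 forms. No bond breaks outright. C4-C8 drops to a single bond, and C7-C3 drops to a single bond.

The product has a five-membered ring, closed by the new C4-C3 bond. C3 now bears a hydrogen, the tert-butyl group, C4 and C7, and it is a stereocentre drawn with one configuration. C4 is a ring methylene, the formal charge stands on C8, and a double bond joins C7, still with its methyl group, to the unlabelled carbon.

On geometries from B3LYP-D3(BJ)/def2-SVP throughout: electronic energies in the gas phase, with barriers from the reactant at its lowest located minimum. Between M06-2X/def2-TZVP and ωB97M-V/def2-TZVP this step's barrier moves by -1.3 kcal/mol: from 8.0 kcal/mol to 6.7 kcal/mol. Its class, 188 steps computed alike, has a median of -1.2 kcal/mol for that change, with eight of ten from -1.7 kcal/mol to -0.8 kcal/mol: this step lies inside that span. Add the class's median to a barrier at M06-2X/def2-TZVP: in eight of ten or more of these steps the sum lay within 0.5 kcal/mol of the barrier at ωB97M-V/def2-TZVP; on a next step of the class allow for as much. For this step the sum is 6.8 kcal/mol and the barrier at ωB97M-V/def2-TZVP 6.7 kcal/mol: 0.1 kcal/mol apart, within the allowance; taken as it is, the barrier at M06-2X/def2-TZVP misses that at ωB97M-V/def2-TZVP by 1.3 kcal/mol; this step is itself among the 188 steps counted.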